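Notes for later on this step. Reactant end of the path, every bond as drawn on the left: `CCC[NH2+:4][BH3-:5].N#CC[N:1]=[CH2:2]>>CCC[NH:4][BH2:5].N#CC[NH:1][CH3:2]`. The step drawn here, read from left to right, is a transfer of two hydrogens from an amine borane to an imine.

Left side, first partner, `CCC[NH2+:4][BH3-:5]`: a three-carbon chain on N4, and N4 is bonded to B5. N4 carries H4 and one further hydrogen, and its formal charge is plus; B5 carries H5 and two further hydrogens, and its formal charge is minus. Second partner, `N#CC[N:1]=[CH2:2]`: N1 and C2 share a double bond, C2 is a methylene end, and N1 also holds a methylene group that runs on to the cyano group.

Right side: `CCC[NH:4][BH2:5]` and `N#CC[NH:1][CH3:2]`. N4 and B5 stay bonded and carry no formal charge. The former H4 now sits on N1 and the former H5 on C2. Reading the two sides against each other, two bonds form, H4-N1 and H5-C2, and two break, H4-N4 and B5-H5. C2-N1 drops to a single bond. So H4 goes from nitrogen to nitrogen and H5 from boron to carbon. The three-carbon chain on N4 and the cyano group are drawn alike on both sides.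

Bond orders are Wiberg bond orders in the IAO basis. The level here is B3LYP-D3(BJ)/def2-SVP in the gas phase and the kind of energy electronic energy, save where another is named; a barrier is measured from the complex of the two partners.

Keep an eye on H4, between N4 and N1, and on H5, between B5 and C2: 26% of the way along the stretch of the path in which the bonds change the electronic energy at B3LYP-D3(BJ)/def2-SVP in the gas phase lies 12.1 kcal/mol above the complex of the two partners; H4-N1 measures 1.66 Å (bond order 0.16), H5-C2 measures 1.70 Å (0.18), H4-N4 measures 1.07 Å (0.73), B5-H5 measures 1.26 Å (0.76).

The path has a single stage. How high is the barrier? The climb comes out as a barrier in electronic energy above the complex of the two partners at B3LYP-D3(BJ)/def2-SVP in the gas phase that comes to 14.9 kcal/mol. Beside it stands a barrier in electronic energy above the complex of the two partners at ωB97M-V/def2-TZVP//B3LYP-D3(BJ)/def2-SVP in the gas phase that comes to 20.3 kcal/mol.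

Where does the transition state lie? The transition state comes at 43% of the stretch of the path in which the bonds change. Judged by how far the bond changes have come at the transition state, 37% on average (under 40% early, over 60% late), the transition state is early; the per cent of the stretch says where it lies on the way, which is another measure.

H4 is the hydrogen that passes between the two nitrogens, N4 and N1. Do H4-N1 and H4-N4 change together or one after the other? Along the path H4-N1 and H4-N4 change together. H4-N1 reaches half of its change at 52% of the stretch of the path in which the bonds change, and H4-N4 reaches half of its change at 52% of that stretch.

Now H5. How do B5-H5 and H5-C2 stand at the transition state? B5-H5 and H5-C2 are about equally far along at the transition state. B5-H5 reaches half of its change at 44% of the stretch of the path in which the bonds change, and H5-C2 reaches half of its change at 45% of that stretch.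

Look again at H4-N1, H5-C2, H4-N4 and B5-H5: 96% of the way along the stretch of the path in which the bonds change the electronic energy at B3LYP-D3(BJ)/def2-SVP in the gas phase lies 16.9 kcal/mol below the complex of the two partners; H4-N1 measures 1.02 Å (bond order 0.86), H5-C2 measures 1.11 Å (0.88), H4-N4 measures 1.97 Å (0.05), B5-H5 measures 1.96 Å (0.06).

The point at 96% of that stretch is not the path's end: its energy stands 9.1 kcal/mol above the minimum at the product end of the path. The calculation gives a reaction energy in electronic energy between the minima at the two ends of the path at B3LYP-D3(BJ)/def2-SVP in the gas phase that comes to -26.0 kcal/mol.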